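`COC(=O)c1ccc(/[CH:6]=[CH:7]\[CH2:1][O:3][CH:9]=[CH2:8])cc1`

Start with what sits where in the drawing. C6 carries a benzene ring with an ester group para to it, and C6 is double-bonded to C7, cis across that alkene. C7 is joined to the methylene carbon C1, C1 to the ether oxygen O3, and O3 to C9, which is double-bonded to the terminal carbon C8. The step as drawn is `COC(=O)c1ccc(/[CH:6]=[CH:7]\[CH2:1][O:3][CH:9]=[CH2:8])cc1>>COC(=O)c1ccc([C@H:6]([CH2:8][CH:9]=[O:3])[CH:7]=[CH2:1])cc1`. As drawn, from left to right, this step is a Claisen-type [3,3]-sigmatropic rearrangement of an allyl vinyl or allyl aryl ether, sulfide or amine.

The new bond C8-C6 forms and O3-C1 breaks. C9-O3 rises to a double bond and C1-C7 rises to a double bond, while C8-C9 drops to a single bond and C7-C6 drops to a single bond. On the right of the drawing, C9 is an aldehyde carbon, and C6 holds the aryl ring, the methylene carbon C8 and a vinyl group made of C7 and C1. At the transition state the six reacting atoms form a ring with a boat shape.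

The forecaster reasoned that the boat would push the barrier upward. Losing the conjugation between C6 and the aryl ring should raise it further as C6 becomes tetrahedral. The forecaster reasoned that the carbon-oxygen bond would run ahead of the new carbon-carbon bond, since the aryl group could stabilize the allyl-like fragment and the oxygen would let go readily. The transition state should lie roughly midway. The forecaster expected a single stage with no intermediate.

Now for the path. Energies are given in electronic energy at B3LYP-D3(BJ)/def2-SVP in the gas phase, unless something else is named, and a barrier is counted from the minimum at the reactant end of the path. The bond orders are of Wiberg's kind, in the IAO basis. Take the two bonds C8-C6 and O3-C1: at 1% of the stretch of the path in which the bonds change the electronic energy at B3LYP-D3(BJ)/def2-SVP in the gas phase is 17.3 kcal/mol above the minimum at the reactant end of the path, with C8-C6 at 2.81 Å (bond order 0.02), O3-C1 at 1.51 Å (0.86).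

Where does the transition state lie? The transition state lies at 40% of the stretch of the path in which the bonds change. The climb to that saddle point comes out as a barrier in electronic energy above the minimum at the reactant end of the path at ωB97M-V/def2-TZVP//B3LYP-D3(BJ)/def2-SVP in the gas phase that comes to 40.5 kcal/mol. Beside it stands a barrier in electronic energy above the minimum at the reactant end of the path at B3LYP-D3(BJ)/def2-SVP in the gas phase that comes to 33.3 kcal/mol. The blind forecast of 32.0 kcal/mol for the barrier in electronic energy above the minimum at the reactant end of the path at B3LYP-D3(BJ)/def2-SVP in the gas phase lies 1.3 kcal/mol under the calculated value and counts as a hit. On the position of the saddle point, the blind forecast that the transition state would be central holds: judged by how far the bond changes have come at the transition state, 45% on average (under 40% early, over 60% late), the transition state is central; the per cent of the stretch says where it lies on the way, which is another measure.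

Do the two bonds change together or one after the other? O3-C1 is half changed at 31% of the stretch of the path in which the bonds change, and C8-C6 is half changed at 59% of that stretch. O3-C1 is further along than C8-C6 at the transition state. The blind forecast that O3-C1 would change before C8-C6 along the path holds: along the path O3-C1 changes before C8-C6. For the path as a whole, the forecast that the path would run in one stage holds: the path runs in one stage.

Now C8-C6 and O3-C1 once more: at 97% of the stretch of the path in which the bonds change the electronic energy at B3LYP-D3(BJ)/def2-SVP in the gas phase is 6.7 kcal/mol above the minimum at the reactant end of the path, with C8-C6 at 1.72 Å (bond order 0.88), O3-C1 at 2.50 Å (0.02). At 97% of that stretch the path is not yet at its end: the energy there lies 19.6 kcal/mol above the minimum at the product end of the path. The step has a -12.9 kcal/mol reaction energy in electronic energy between the minima at the two ends of the path at B3LYP-D3(BJ)/def2-SVP in the gas phase.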